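Question: how does the ring close in `C[Si](C)(C)[N:6]=[N+:3]=[N-:1].CC(=O)[C:4]#[CH:5]>>CC(=O)[c:4]1[n:1][n:3][n:6]([Si](C)(C)C)[cH:5]1`, what does the transition state look like, and how high is the barrier?

Start with the drawn structures. Partner A is `C[Si](C)(C)[N:6]=[N+:3]=[N-:1]`, which bears N1, N3 and N6, and partner B is `[CH:5]#[C:4]C(C)=O`, which bears C4 and C5. In partner A, N6 carries the trimethylsilyl group, N3 sits in the middle of the chain of three nitrogen atoms, and N1 is the free end. In partner B, C4 carries the acetyl group and C5 carries only a hydrogen atom. Two bonds form: N6-C5 is a new bond and N1-C4 is a new bond. The product is `CC(=O)c1cn([Si](C)(C)C)nn1`, a ring of five atoms as drawn.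

From the structures, the forecaster reasoned that the acetyl group would make C5 the electrophilic and open end of the alkyne. It mistook N1 for the nucleophilic end of the chain, which in an azide is the substituted nitrogen, here N6, and so thought that the pairing asked for should be the mismatched one. The forecaster therefore expected the contact at C5 to be the tighter and further developed of the two, and it expected the contact at C4 to stay longer. For the barrier, the forecaster expected the help from the acetyl group to be partly cancelled by the supposed mismatch and by the silyl group beside the closing ring.

Now the geometry. The reacting atoms form a ring of five atoms at the saddle point, and the optimised structure has lengths of 2.03 Å for N6-C5 and 2.28 Å for N1-C4 at the transition state. For the bond to the hydrogen-bearing carbon, the forecast of 2.15 Å for N6-C5 was 0.12 Å too long, which counts as a hit. The forecast of 2.30 Å for N1-C4 was 0.02 Å too long, which counts as a hit.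

How far has each bond come? As a convention, the charges are IAO charges and the bond orders are of Wiberg's kind, in the IAO basis, at B3LYP-D3(BJ)/def2-SVP. In these terms, N6-C5 stands at 28% of its change in bond order at the transition state, and N1-C4 stands at 20% of its change in bond order. In the vibration that carries the system across, of the stretching of the two forming bonds in the imaginary mode, N6-C5 makes up 50%. On the question of progress: the blind forecast that N6-C5 would be further along than N1-C4 at the transition state has the numbers leaning in its favour: they put N6-C5 ahead, though not by enough on every measure for a firm call. As for its place between the two ends, the transition state is early.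

Which partner gives electrons? The gap from the HOMO of partner A to the LUMO of partner B at B3LYP-D3(BJ)/def2-SVP, 5.3 eV, is smaller than the gap from the HOMO of partner B to the LUMO of partner A at B3LYP-D3(BJ)/def2-SVP, 7.4 eV, and partner A has given up 0.09 e of charge at the transition state.

Last, the energy. Here barriers are counted from the separated molecules; unless something else is named they are given in electronic energy, in the gas phase, at ωB97M-V/def2-TZVP//B3LYP-D3(BJ)/def2-SVP. The calculation finds an 18.0 kcal/mol barrier in electronic energy above the separated molecules at ωB97M-V/def2-TZVP//B3LYP-D3(BJ)/def2-SVP in the gas phase. The step ends with a reaction energy in electronic energy between the separate, relaxed molecules of the two sides at ωB97M-V/def2-TZVP//B3LYP-D3(BJ)/def2-SVP in the gas phase that comes to -74.3 kcal/mol. Concerning the height of the climb, the blind forecast of 23.0 kcal/mol for the barrier in electronic energy above the separated molecules at ωB97M-V/def2-TZVP//B3LYP-D3(BJ)/def2-SVP in the gas phase was 5.0 kcal/mol too high.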